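`CCC(=O)[N-:1][N+:9](C)=[CH2:7].N#CC[CH:8]=[CH2:6]>>CCC(=O)[N:1]1[N:9](C)[CH2:7][CH2:6][C@H:8]1CC#N`

`CCC(=O)[N-:1][N+:9](C)=[CH2:7].COC(=O)[CH:8]=[CH2:6]>>CCC(=O)[N:1]1[N:9](C)[CH2:7][CH2:6][C@H:8]1C(=O)OC`

The two reactions shown share their class: either one, taken from left to right as drawn, is a 1,3-dipolar cycloaddition of an azomethine imine to an alkene.

Both reactions start from the same azomethine imine. Its N1 carries the negative charge and the propanoyl group, and its N9 carries the positive charge and a methyl group, with a double bond from N9 to the methylene carbon C7. On the left-hand side of the cyanomethyl member and of the methoxycarbonyl member, this molecule stands beside a terminal alkene, with C6 as the methylene end and C8 as the end that bears the group. On each right-hand side there is one molecule, with a five-membered ring made up of N1, N9, C7, C6 and C8.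

Two bonds form in each reaction: C7-C6 and N1-C8. C7-N9 drops to a single bond, C6-C8 drops to a single bond, and the charges on N1 and N9 are gone.

The one group that is changed sits on C8, an atom whose bonds change, on both sides of the reaction. The cyanomethyl member has a methylene carbon there, which bears the cyano group. The methoxycarbonyl member has the ester group there, joined through its carbonyl carbon. On the right-hand side, that same C8 is the ring carbon bonded to N1.

The same structures, those optimised at B3LYP-D3(BJ)/def2-SVP, are used at both levels; two reaction energies within 1.0 kcal/mol of each other are too close to call; otherwise the more negative one is named as the lower; the four reaction energies are electronic energies, computed for the gas phase; for both members the reaction energy is taken between the separate, relaxed molecules of the two sides, right-hand side less left-hand side.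

For the reaction energy at M06-2X/def2-TZVP the calculation returns -51.5 kcal/mol for the cyanomethyl member and -47.1 kcal/mol for the methoxycarbonyl member: a difference of 4.4 kcal/mol, and the cyanomethyl member lies lower.

Taken at ωB97M-V/def2-TZVP, the reaction energy is -53.9 kcal/mol in the cyanomethyl member's case and -49.7 kcal/mol in the methoxycarbonyl member's; the difference comes to 4.2 kcal/mol, and the lower value belongs to the cyanomethyl member.

Subtracting the cyanomethyl member's reaction energy from the methoxycarbonyl member's gives the energy of a formal exchange: the methoxycarbonyl member's reaction forwards, the cyanomethyl member's backwards.

On going from M06-2X/def2-TZVP to ωB97M-V/def2-TZVP the reaction energy of the cyanomethyl member shifts by -2.4 kcal/mol, the one of the methoxycarbonyl member by -2.6 kcal/mol; with its sign, the difference is +4.4 kcal/mol before and +4.2 kcal/mol after the change, 0.2 kcal/mol apart.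

For this class the count runs over 288 pairs, which draw on 303 reactions: 0.2 kcal/mol is the median size of a difference's change, 2.9 kcal/mol that of a reaction energy's shift; in eight pairs out of ten the change is 0.5 kcal/mol or less; a lower member can be named at M06-2X/def2-TZVP in 196 pairs: at ωB97M-V/def2-TZVP the same member is lower in 187, the other in none, and the call is too close in 9; this pair is one of the pairs counted for the class.

If a pair is a new one of this class, no correction is applied: the difference at M06-2X/def2-TZVP is taken over at ωB97M-V/def2-TZVP, and eight times out of ten that misses by 0.5 kcal/mol or less; in 187 of the 196 ranked pairs the lower member stays the same; one reaction energy alone shifts by 2.9 kcal/mol in the median, at least double the 0.2 kcal/mol of a difference; the 0.5 kcal/mol reflects how the differences scatter, not how accurate either level is.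

In this pair the difference changes by 0.2 kcal/mol, within the rule's 0.5 kcal/mol; and the cyanomethyl member keeps the lower reaction energy from M06-2X/def2-TZVP to ωB97M-V/def2-TZVP.

How often such an estimate holds was counted on some computed cases of the class; for further cases it may hold less often.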